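What does it take to join the two methylene ends of this cation, and where on the way does the saddle point lie? The step as drawn is `C[C:1](C(=[OH+])[C:6](C)=[CH2:2])=[CH2:5]>>C[C+:1]1C(O)=[C:6](C)[CH2:2][CH2:5]1`. As drawn, from left to right, this step is a Nazarov cyclisation. The left side is an open chain around one central carbon, which is double-bonded to a protonated oxygen and flanked by C1 and C6. Each of these two flanking atoms bears a methyl group and a double bond to a methylene end: C1 to C5, and C6 to C2. The methylene ends themselves carry no substituent. The drawn product holds a five-membered ring. In that ring, C5-C2 forms, while C5-C1 drops to a single bond and C6-C2 drops to a single bond. The oxygen is now a neutral hydroxyl group, its carbon is double-bonded to C6, and the formal positive charge stands on C1.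

Three questions are open. Do the methylene ends carry any of the positive charge drawn on oxygen? How long is the new bond at the saddle point? Do the two double bonds give way to the same degree? For the answers, bond orders are Wiberg bond orders in the IAO basis and charges are IAO charges, at B3LYP-D3(BJ)/def2-SVP. The optimised open chain has C5 with a charge of -0.17 e at the reactant end of the path and C2 with a charge of -0.17 e. Along the path come C5 with a charge of -0.18 e at the transition state and C2 with a charge of -0.18 e. The ring-closing contact shows a C5-C2 distance of 2.23 Å, and next comes a C5-C2 distance of 1.53 Å at the product end of the path. The bonds in question carry a C5-C2 bond order of 0.38 at the transition state, a C5-C1 bond order of 1.45 and a C6-C2 bond order of 1.46. In terms of progress, C5-C2 has covered 35% of the way to its product bond order.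

Where between the two ends of the path does this structure stand? The saddle point is early, and along the path the bonds change in one stage.

That leaves the energies: how high is the climb, and where does the step end? What follows is electronic energy at B3LYP-D3(BJ)/def2-TZVP on geometries from B3LYP-D3(BJ)/def2-SVP in the gas phase wherever nothing else is named, with each barrier counted from the minimum at the reactant end of the path. The climb comes out as an 11.6 kcal/mol barrier in electronic energy above the minimum at the reactant end of the path at B3LYP-D3(BJ)/def2-TZVP//B3LYP-D3(BJ)/def2-SVP in the gas phase. The five-membered ring closes the step with a reaction energy in electronic energy between the minima at the two ends of the path at B3LYP-D3(BJ)/def2-TZVP//B3LYP-D3(BJ)/def2-SVP in the gas phase that comes to -18.8 kcal/mol.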